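`C=CC[N+:6](=[CH2:4])[O-:9].COC(=O)O[CH:5]=[CH2:1]`

The bonds C4-C1 and O9-C5 have to be made in `C=CC[N+:6](=[CH2:4])[O-:9].COC(=O)O[CH:5]=[CH2:1]>>C=CC[N:6]1[CH2:4][CH2:1][C@H:5](OC(=O)OC)[O:9]1`. The step drawn here, read from left to right, is a 1,3-dipolar cycloaddition of a nitrone to an alkene. The left-hand side holds two molecules. The nitrone is `C=CC[N+:6](=[CH2:4])[O-:9]`: N6 carries a formal positive charge and O9 a formal negative charge, N6 is joined to O9 by a single bond and to C4 by a double bond, and its third substituent is an allyl group. C4 is a methylene end that bears hydrogens and no other group. The carbon-carbon double bond of the allyl group stands apart from the reacting atoms and is still drawn in the product. The alkene is `[CH2:1]=[CH:5]OC(=O)OC`. C1 is its methylene end, and C5, the other alkene carbon, bears one hydrogen and the oxygen of a methyl carbonate group. That oxygen links C5 to the carbonyl carbon, which in turn carries the methoxy group. The substituent of the alkene thus stands directly on a reacting atom, C5, while the allyl group of the nitrone stands on N6, next to both C4 and O9.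

The three atoms C4, N6 and O9 of the nitrone take up the two alkene carbons at their two ends. The new bond C4-C1 joins two methylene carbons, and the new bond O9-C5 joins the formally negative oxygen to the carbon that bears the carbonate. Both form in the same step. C4-N6 drops to a single bond, and C1-C5 drops to a single bond. No drawn bond breaks. The formal charges on N6 and O9 are absent from the product `C=CC[N:6]1[CH2:4][CH2:1][C@H:5](OC(=O)OC)[O:9]1`, a neutral ring of five atoms in which N6, C4, C1, C5 and O9 stand in that order, with O9 bonded to N6. In this ring N6 carries the allyl group, C4 and C1 are methylene groups, and C5 is a stereocentre that bears a hydrogen and the carbonate oxygen. C5 then holds two oxygen atoms, O9 and the carbonate oxygen. At the saddle point the reacting atoms form a ring of five atoms, and its shape is endo.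

Counted from the complex of the two partners, the energies are electronic, at B3LYP-D3(BJ)/def2-SVP in the gas phase; how far a bond has come is measured by the share made of its change in Wiberg bond order from end to end of the path. The barrier comes to 15.8 kcal/mol, the reaction energy to -26.1 kcal/mol. The saddle point in numbers: C4-C1 2.13 Å (bond order 0.43) and O9-C5 2.15 Å (bond order 0.32). The 415 steps of its class, computed alike, have a median of 39% for how far the two forming bonds have come at the saddle point, and eight of ten lie between 30% and 42%; here it is 38% on the mean: this step lies inside that span. These steps split at their median reaction energy, -20.9 kcal/mol: the more downhill half has its saddle points at a median of 37%, the other half at 41%: in this class the bonds have come less far at the saddle points of the more downhill steps; this step is of the more downhill half. Beside two other classes computed alike, from the most downhill on, each with its median reaction energy and the median of how far the bonds have come at its saddle points: a 1,3-dipolar cycloaddition of a nitrile sulfide to an alkene, 410 steps: -33.6 kcal/mol, 27%; this step's class, 415 steps: -20.9 kcal/mol, 39%; a Nazarov cyclisation, 34 steps: -2.8 kcal/mol, 45%. Eight of ten or more of the steps of this step's class keep within 9 points of its median; allow for as much on a next step of the class; less far the more downhill that next step is. At the more reliable ωB97M-V/def2-TZVP the median reaction energy for the 1,3-dipolar cycloaddition of a nitrile sulfide to an alkene would be about -44 kcal/mol in place of -33.6 kcal/mol.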